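Let me read the drawing. `c1cncc([C:6]([CH:2]=[CH2:9])=[N+:4]=[N-:5])c1>>c1cncc([C:6]2=[CH:2][CH2:9][N:5]=[N:4]2)c1` In the reactant, C6 is the diazo carbon. It carries three things: the pyridine ring, joined through a ring carbon; the vinyl group, with C2 bonded to C6 and C9 as its methylene end; and the diazo nitrogens. N4 is bonded to C6 and bears the formal positive charge. N5 is the outer nitrogen and bears the formal negative charge. So the chain runs C9, C2, C6, N4, N5, five atoms in a row, and its two outer atoms are the methylene carbon and the formally negative nitrogen.

In the product those two atoms are bonded. The drawing there has a second ring in addition to the pyridine, with five ring atoms. Its members are C6, C2, C9, N5 and N4. The pyridine ring stays on C6, and the formal charges are gone.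

Now the bonds. C9-N5 is the new bond: it forms. C2-C6 rises to a double bond. C9-C2 drops to a single bond, and so does C6-N4.

As drawn, from left to right, this step is a 1,5-electrocyclisation of a vinyldiazo compound to a 3H-pyrazole.

I settle my terms now. Here, energies are given in electronic energy at B3LYP-D3(BJ)/def2-SVP in the gas phase, unless something else is named, and a barrier is counted from the minimum at the reactant end of the path. Also, by bond order is meant the Wiberg bond order in the IAO basis.

I follow the new bond from the reactant end. I look at C9 and N5. In the calculation, at 25% of the stretch of the path in which the bonds change the electronic energy at B3LYP-D3(BJ)/def2-SVP in the gas phase is 20.9 kcal/mol above the minimum at the reactant end of the path, with C9-N5 at 2.36 Å (bond order 0.25).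

How high is the top of the climb? The calculation gives a 23.9 kcal/mol barrier in electronic energy above the minimum at the reactant end of the path at B3LYP-D3(BJ)/def2-SVP in the gas phase. Beside it stands a 24.7 kcal/mol barrier in electronic energy above the minimum at the reactant end of the path at ωB97M-V/def2-TZVP//B3LYP-D3(BJ)/def2-SVP in the gas phase.

Where does the transition state lie on the path? The transition state lies at 42% of the stretch of the path in which the bonds change. Judged by how far the bond changes have come, the transition state is early.

And what shape does the path have? The path runs in one stage.

Where does C9-N5 reach the middle of its change? C9-N5 reaches half of its change at 49% of the stretch of the path in which the bonds change.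

I go back to C9 and N5. On the computed path, at 98% of the stretch of the path in which the bonds change the electronic energy at B3LYP-D3(BJ)/def2-SVP in the gas phase is 3.8 kcal/mol below the minimum at the reactant end of the path, with C9-N5 at 1.59 Å (bond order 0.96). The point at 98% of that stretch is not the path's end: its energy stands 4.4 kcal/mol above the minimum at the product end of the path. The step has a reaction energy of -8.2 kcal/mol in electronic energy between the minima at the two ends of the path at B3LYP-D3(BJ)/def2-SVP in the gas phase. This step's reaction energy is better taken from ωB97M-V/def2-TZVP, which on the same geometries gives -15.2 kcal/mol.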